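Bonds first, as you asked, and here is the step: `[Pd:1]<-1([c:4]2csc(c2)/C=C2\OC(=O)c3c([nH]c(C)cc32)=O)(<-[CH2:5]=[CH2:2]1)(<-[P:6](C1CCCCC1)(C1CCCCC1)C1CCCCC1)[Br:3]>>[Pd:1]1<-2([Br:3])(<-[cH]3sc(/C=C4\OC(=O)c5c4cc([nH]c5=O)C)c[c:4]32[CH2:5][CH2:2]1)<-[P:6](C1CCCCC1)(C1CCCCC1)C1CCCCC1`. As drawn, C4-C5 forms, Pd1-C5 breaks, Pd1-C4 loosens and C2-C5 drops from a double to a single bond. The drawing shows an insertion of an alkene into a bond between palladium and an aryl carbon. The aryl group is a thiophene ring, and C4 is its carbon on Pd1. Its side chain runs through a carbon-carbon double bond to a fused lactone and pyridone, and the pyridone ring carries a methyl group. A neural network potential named OrbMol v2 produced the energies and coordinates. Now read the surroundings of the metal in the drawing. Arrows in the drawing mark ligand atoms that lend electrons to the metal, and arrows from neighbouring carbons stand for one side-on hold. Ethene, carbons C5 and C2, sits on Pd1 in that way at the start. In the starting complex Pd1 holds tricyclohexylphosphine and bromide. In the end form C5 is bonded to C4 and C2 to Pd1, with C2-C5 as the link between them.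

The drawing leaves some things open. Which groups stand across the metal from each other, and does a rearranged form enter the story? At the start C4 stands across Pd1 from Br3, at the end C2 from P6, and no rearranged form was examined. Does the alkene have to turn before it inserts? The alkene starts near the plane of the other ligands, so no turn from an upright form is in the barrier. Where does the thiophene ring finish? The ring that moved stays on Pd1 at the end, side-on through C4 and its neighbour.

Now the shape at each point, starting with the new bond. In the reactant form C4-C5 is 2.74 Å, at the transition state 1.94 Å, in the product form 1.50 Å. Then the contacts to the metal that give way. Pd1-C4 is 2.01 Å in the reactant form and 2.11 Å at the saddle point. Pd1-C5 is 2.41 Å in the reactant form, 2.39 Å in the transition structure and 2.80 Å in the product form. The old alkene carbons come next. C2-C5 reads 1.42 Å in the transition state, against 1.35 Å in the reactant form and 1.52 Å in the product form. Pd1-C2 runs from 2.09 Å in the transition state to 2.05 Å in the product form. The ligands that stay on finish the picture. Pd1-P6 moves from 2.29 Å in the reactant form to 2.37 Å at the saddle and to 2.48 Å in the product form. Pd1-Br3 is 2.56 Å in the reactant form, 2.50 Å at the transition state and 2.46 Å in the product form. The angle P6-Pd1-Br3 is 91° in the reactant form, 91° in the transition state and 93° in the product form.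

Energies come last. OrbMol v2 was fitted to ωB97M-V/def2-TZVPD; a small network taught at that level on like steps corrected the electronic energies. Take the climb from the start. Barriers count from the starting form, as gas-phase electronic energy, except where stated. The forward step costs a 17.7 kcal/mol barrier in electronic energy. A single initial conformer underlies the barrier. The step ends 6.8 kcal/mol below its start in electronic energy. Thermal terms were taken from the potential without the correction. The step then carries a barrier of 19.0 kcal/mol in free energy (298 K, one atmosphere, low modes treated after Grimme). In free energy at 298 K the end lies at -5.1 kcal/mol against the start. The end form faces a return barrier of 24.5 kcal/mol in electronic energy.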